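In `COC/[CH:5]=[N+:3]1/CCC(=O)[N-:7]1.C[N:9]=[CH2:2]>>COC[C@@H:5]1[N:3]2CCC(=O)[N:7]2[CH2:2][N:9]1C`, the bonds that have to be made are C5-N9 and N7-C2. As drawn, from left to right, this step is a 1,3-dipolar cycloaddition of an azomethine imine to an imine. Partner A is `COC/[CH:5]=[N+:3]1/CCC(=O)[N-:7]1`, which bears N3, C5 and N7, and partner B is `[CH2:2]=[N:9]C`, which bears C2 and N9. Nothing has to break outright, yet two drawn double bonds give way: C5-N3 drops to a single bond, and N9-C2 drops to a single bond.

The surroundings of the reacting atoms can be read from the drawing. In partner A, C5 carries a hydrogen and a methoxymethyl group, N3 bears the formal positive charge, and N7 bears the formal negative charge and is joined to the carbonyl carbon of the ring. That ring is five-membered. In partner B, N9 carries a methyl group and C2 is a methylene end. The drawn product has two five-membered rings that share a nitrogen-nitrogen bond, and its formal charges are gone.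

Three questions stand open at this point. How long are the new bonds at the saddle point? How far has each bond changed there? And how high is the climb?

The optimised saddle point, which has a single imaginary frequency of 396i cm-1, shows lengths of 2.02 Å for C5-N9 and 2.09 Å for N7-C2 at the transition state. Those lengths can be read against C5-N9 at 1.46 Å at the product end of the path and N7-C2 at 1.45 Å.

Bond orders take up the second question. The bond orders are of Wiberg's kind, in the IAO basis, at B3LYP-D3(BJ)/def2-SVP. The two new bonds show a C5-N9 bond order of 0.45 at the transition state and an N7-C2 bond order of 0.40, while the two drawn double bonds carry a C5-N3 bond order of 1.32 and an N9-C2 bond order of 1.50. As a measure of progress, C5-N9 has made 46% of its change in bond order, and N7-C2 has made 40% of its change in bond order. On average the two forming bonds stand at 43% of their change in bond order, and the saddle point is central. The path has a single stage.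

Now the height of the step. Unless something else is named, barriers are counted from the complex of the two partners and given in free energy (low modes after Grimme, 1 M), in the gas phase, at ωB97M-V/def2-TZVP//B3LYP-D3(BJ)/def2-SVP. This step's numbers are for its exo transition state. The calculation gives a barrier of 25.3 kcal/mol in free energy (low modes after Grimme, 1 M) above the complex of the two partners at ωB97M-V/def2-TZVP//B3LYP-D3(BJ)/def2-SVP in the gas phase. The step closes with a reaction energy of -19.0 kcal/mol in free energy (low modes after Grimme, 1 M) between the minima at the two ends of the path at ωB97M-V/def2-TZVP//B3LYP-D3(BJ)/def2-SVP in the gas phase.

What does it cost to bend each partner into shape, and what passes between the bent partners? The 22.0 kcal/mol of electronic energy to distort partner A, the 10.1 kcal/mol of electronic energy to distort partner B and the electronic interaction energy of -20.9 kcal/mol between them add up to the barrier of 11.2 kcal/mol in electronic energy above the separated molecules at B3LYP-D3(BJ)/def2-SVP in the gas phase.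

Which partner gives electrons is a question that the drawing leaves open. Between the frontier orbitals of the two partners, the gap from the HOMO of partner B to the LUMO of partner A at B3LYP-D3(BJ)/def2-SVP, 5.1 eV, is smaller than the gap from the HOMO of partner A to the LUMO of partner B at B3LYP-D3(BJ)/def2-SVP, 5.9 eV.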